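Notes to self on the carbamoyl cyanate pair. What the drawings give: in `C[NH:8][C:5](=O)[O:4][C:9]#N` the nitrogen N8 carries a methyl group and one hydrogen, and it is bonded to the carbonyl carbon C5. C5 bears the carbonyl oxygen and O4, and O4 holds the cyano carbon C9. The other reactant, `N#[C:9][O:4][C:5](=O)[NH2:8]`, has the same skeleton with two hydrogens on N8. The varied group therefore sits directly on a reacting atom, one that takes part in two of the changing bonds.

The step as drawn for the methyl member is `C[NH:8][C:5](=O)[O:4][C:9]#N>>C[NH:8][C:9]#N.O=[C:5]=[O:4]`. N8-C9 forms, O4-C9 breaks and C5-N8 breaks. The cyano group stands on oxygen in the reactant and on nitrogen in the product, and C5 with O4 is found in carbon dioxide. The reacting atoms N8, C5, O4 and C9 make a ring of four atoms at the saddle point.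

What would one guess from the structures alone? The forecaster pictured N8 as the atom that gives its lone pair to C9 and that should carry partial positive character at the transition state. The forecaster reasoned that a methyl group on that very atom would act as a mild donor and would steady this charge at the transition state more than it helps the reactant. It reasoned also that the methyl group should make N8 the better nucleophile toward the cyano carbon. Room in the four-membered ring was expected to be no problem. The forecaster concluded that the methyl member should have the lower barrier, and that the gap should be limited since N8 was thought to be conjugated with the carbonyl group anyway.

Conventions before any energy: the level is B3LYP-D3/TZVP in the gas phase and the energies are given in electronic energy, unless something else is named; a barrier is counted from the reactant as the data set optimised it on its own. The energies are the RGD1 data set's own, at B3LYP-D3/TZVP; the set assigned each saddle point to its reaction with a trained classifier and reports no path followed from any of them at a DFT level; bond orders and charges are ours, at B3LYP-D3(BJ)/def2-SVP on the data set's geometries.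

On the two barriers: the blind forecast that the methyl member would have the lower barrier holds: the barrier in electronic energy at B3LYP-D3/TZVP in the gas phase (above the reactant as the data set optimised it on its own) for the methyl member, 48.4 kcal/mol, is lower than that for the hydrogen member, 53.1 kcal/mol. From one member to the other, the calculation gives this much: the barrier in electronic energy at B3LYP-D3/TZVP in the gas phase (above the reactant as the data set optimised it on its own) of the methyl member lies 4.7 kcal/mol below that of the hydrogen member. On the size of the gap: the blind forecast of 2.0 kcal/mol for the gap by which the methyl member would lie below the other, both barriers taken in electronic energy at B3LYP-D3/TZVP in the gas phase (above the reactant as the data set optimised it on its own), came out 2.7 kcal/mol too small.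

Now the two saddle points, bond by bond. N8 bears the varied group. The bonds to ask about are N8-C9 and C5-N8, then O4-C9. For the shares of change, the bond orders are of Wiberg's kind, in the IAO basis, at B3LYP-D3(BJ)/def2-SVP on the data set's geometries. By the calculation, the two members are about the same in the N8-C9 distance, the O4-C9 distance, the C5-N8 distance, the share of its change in bond order that N8-C9 has made, the share of its change in bond order that O4-C9 has made and the share of its change in bond order that C5-N8 has made, all at the transition state. On the position of the saddle point, the transition state is central in both members.

Last, the product side, carbon dioxide plus `CNC#N` or `N#CN`: the reaction energy in electronic energy at B3LYP-D3/TZVP in the gas phase (between the molecules of the two sides, each as the data set optimised it on its own) for the hydrogen member, -17.2 kcal/mol, is lower than that for the methyl member, -15.4 kcal/mol.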